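Which bonds change in `CC/[C:4](=[CH:5]/C)[O:7][B:1](C)C.[CH2:2]=[O:9]>>CC[C:4]([C@@H:5](C)[CH2:2][O:9][B:1](C)C)=[O:7]`, what stands on each side of the step, and where does the step stand in its class? C5-C2 forms, B1-O9 forms, and O7-B1 breaks. The step drawn here, read from left to right, is an aldol addition of a boron enolate to an aldehyde over a ring of six in which boron passes from the enolate's oxygen to the aldehyde's. On the left stands the enolate `C/[CH:5]=[C:4](/CC)[O:7][B:1](C)C`. Its C4 carries an ethyl group and O7, and its C5 carries a methyl group and one hydrogen, with a double bond joining C4 and C5. The methyl group on C5 lies on the same side of that double bond as O7, opposite the ethyl group on C4. B1 bears two methyl groups beside O7. Its partner is formaldehyde, `[CH2:2]=[O:9]`, in which C2 carries two hydrogens and a double bond to O9. On the right stands one molecule, the ketone `CC[C:4](=[O:7])[C@@H:5](C)[CH2:2][O:9][B:1](C)C`. C4-O7 rises to a double bond, C5-C4 drops to a single bond, and O9-C2 drops to a single bond. C4 is now the carbonyl carbon, flanked by the ethyl group and C5. C5 is a stereocentre bearing hydrogen, methyl, C4 and C2, drawn as one configuration. C2 is a methylene group between C5 and O9, and O9 carries B1 with its two methyl groups.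

Electronic energies in the gas phase are used throughout; by reaction energy is meant the difference between the separate, relaxed molecules of the two sides; one set of geometries, optimised at B3LYP-D3(BJ)/def2-SVP, serves both levels. From B3LYP/def2-SVP to B3LYP-D3(BJ)/def2-SVP this step's reaction energy goes from -31.7 kcal/mol to -35.3 kcal/mol; the shift is -3.6 kcal/mol. Among the 54 steps counted for this class, the shift has its median at -5.6 kcal/mol; -7.0 kcal/mol to -2.9 kcal/mol holds eight of ten; this step is among those counted and lies inside that span. Given a further step of the class, its reaction energy at B3LYP/def2-SVP less 5.6 kcal/mol stands for the one at B3LYP-D3(BJ)/def2-SVP; 2.7 kcal/mol is the margin (how far that span reaches from its median); it is the shift's spread that the margin measures: how near either level comes to the true value is another matter. For this step the rule yields -31.7 kcal/mol less 5.6 kcal/mol, that is -37.3 kcal/mol; the value computed at B3LYP-D3(BJ)/def2-SVP is -35.3 kcal/mol, 2.0 kcal/mol away, inside the margin.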